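Question: for the step below, how far apart do the two calculated barriers lie, does this step go with its class, and what is to be allowed for on a next step of that class?

As drawn in `C[C@:2]1([C@H:8](C)[O:4]N)C[O:7]1>>C[C@:2]1([O:4]N)C[O:7][C@@H:8]1C`, C2 is a ring carbon of an epoxide and bears a methyl group, and next to it stands C8, which bears a methyl group, a hydrogen and O4, the oxygen of an aminooxy group. Two carbon-oxygen bonds form and two carbon-oxygen bonds break: this pattern the step shares with the other members of its class, steps that start from one molecule, all from two public data sets, all recomputed alike. The sorting looks at the changing bonds and at which of them share an atom, at nothing beyond in the molecule; the members hold up to 9 non-hydrogen atoms.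

The reactant `C[C@H:8]([O:4]N)[C@@:2]1(C)C[O:7]1` holds a three-membered ring of C2, a methylene carbon and O7. O4 links C8 to an amino group, and C2 and C8 are both drawn as stereocentres. The aminooxy group leaves C8 for C2: C8-O4 breaks and C2-O4 forms. O7 leaves C2 for C8: C2-O7 breaks and C8-O7 forms. At the saddle point the reacting atoms C2, O4, C8 and O7 form a ring of four atoms. The product `C[C@H:8]1[O:7]C[C@:2]1(C)[O:4]N` has a new four-membered ring of C2, C8, O7 and the methylene carbon, with the aminooxy group now on C2 and O7 now on C8.

Geometries from B3LYP-D3(BJ)/def2-SVP; on them electronic energies in the gas phase, barriers from the minimum at the reactant end of the path. 70.6 kcal/mol at B3LYP-D3(BJ)/def2-SVP, 76.7 kcal/mol at ωB97M-V/def2-TZVP: this step's barrier moves by +6.1 kcal/mol between the two. The 127 steps of its class computed alike show +3.4 kcal/mol in the median for that change, eight of ten between +0.9 kcal/mol and +5.3 kcal/mol: this step lies over the upper end of that span. For a next step of this class computed alike, add the class's median to its barrier at B3LYP-D3(BJ)/def2-SVP and allow 2.5 kcal/mol either way for the barrier at ωB97M-V/def2-TZVP: it held in eight of ten or more of these steps. With nothing added this step's barriers at B3LYP-D3(BJ)/def2-SVP and at ωB97M-V/def2-TZVP lie 6.1 kcal/mol apart; adding the median gives 74.0 kcal/mol and leaves 2.7 kcal/mol: outside the allowance. This step belongs to the 127 steps counted.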